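Two bonds have to break in `O=[C:9]1[CH2:4][CH:7]=[CH:2][C@@H:8](c2cccc(F)c2)[O:6]1>>O=[C:9]=[O:6].Fc1cccc(/[CH:8]=[CH:2]\[CH:7]=[CH2:4])c1`: C4-C9 and C8-O6. The six-membered ring of the reactant has one carbon-carbon double bond, between C7 and C2, and C8 carries the fluorinated aryl group. As drawn, C4-C7 rises to a double bond, C2-C8 rises to a double bond, C7-C2 drops to a single bond, and O6-C9 rises to a double bond. The carbonyl oxygen stays on C9, so C9 leaves with two oxygens as carbon dioxide. As drawn, from left to right, this step is a retro-hetero-Diels-Alder loss of carbon dioxide from a 3,6-dihydro-2-pyranone to a diene.

How high is the saddle point between the ring and these two products? And when that height is quoted as "the barrier", which number is meant: which kind of energy, counted from which minimum?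

The setting, unless another is named: electronic energy, ωB97M-V/def2-TZVP//B3LYP-D3(BJ)/def2-SVP, the gas phase, with a barrier measured from the reactant at its lowest located minimum. In that setting the ring opens over a barrier of 45.6 kcal/mol in electronic energy above the reactant at its lowest located minimum at ωB97M-V/def2-TZVP//B3LYP-D3(BJ)/def2-SVP in the gas phase.

Bare electronic energy is only the first kind on the list, so what happens once the vibrations enter? With zero-point energy included, the calculation reports a barrier of 43.1 kcal/mol in electronic energy with zero-point energy above the reactant at its lowest located minimum at ωB97M-V/def2-TZVP//B3LYP-D3(BJ)/def2-SVP in the gas phase. Enthalpy brings a barrier of 43.3 kcal/mol in enthalpy above the reactant at its lowest located minimum at ωB97M-V/def2-TZVP//B3LYP-D3(BJ)/def2-SVP in the gas phase. The harmonic free energy stands at a barrier of 44.8 kcal/mol in free energy (harmonic, 1 atm) above the reactant at its lowest located minimum at ωB97M-V/def2-TZVP//B3LYP-D3(BJ)/def2-SVP in the gas phase. At B3LYP-D3(BJ)/def2-SVP in the gas phase, free energy (harmonic, 1 atm) in place of electronic energy moves the barrier, counted from the reactant at its lowest located minimum, by 0.8 kcal/mol: the two values count as about the same.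

The low modes call for a separate treatment. The scheme after Grimme gives each vibration an entropy lying between that of a harmonic oscillator and that of a free rotor, closer to the rotor the softer the vibration, while zero-point energy and enthalpy stay harmonic. This treatment yields a barrier of 43.8 kcal/mol in free energy (low modes after Grimme, 1 atm) above the reactant at its lowest located minimum at ωB97M-V/def2-TZVP//B3LYP-D3(BJ)/def2-SVP in the gas phase.

What of the standard state? Turning to the molar one, the harmonic treatment has a barrier of 44.8 kcal/mol in free energy (harmonic, 1 M) above the reactant at its lowest located minimum at ωB97M-V/def2-TZVP//B3LYP-D3(BJ)/def2-SVP in the gas phase, and the treatment after Grimme has a barrier of 43.8 kcal/mol in free energy (low modes after Grimme, 1 M) above the reactant at its lowest located minimum at ωB97M-V/def2-TZVP//B3LYP-D3(BJ)/def2-SVP in the gas phase.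

Where does the count begin? One molecule stands on the left of the arrow, so there are no partners to separate. The values so far start from the reactant at its lowest located minimum. A second starting point is the minimum at the reactant end of the path, and from there the calculation reaches a barrier of 45.6 kcal/mol in electronic energy above the minimum at the reactant end of the path at ωB97M-V/def2-TZVP//B3LYP-D3(BJ)/def2-SVP in the gas phase.

Where does the step lead? Carbon dioxide and the diene `C=C/C=C\c1cccc(F)c1` stand at the end of the path. The step closes with a reaction energy of 1.0 kcal/mol in electronic energy between the minima at the two ends of the path at ωB97M-V/def2-TZVP//B3LYP-D3(BJ)/def2-SVP in the gas phase. It also carries a reaction energy of -1.8 kcal/mol in electronic energy between the minima at the two ends of the path at B3LYP-D3(BJ)/def2-SVP in the gas phase.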